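`C/[CH:5]=[CH:3]/[CH:8]=[CH:2]/C.C[CH:7]=[S:1]`

What is meant by the barrier of this step, and which numbers does it take?

The reacting atoms C5, C3, C8, C2, S1 and C7 form a ring of six atoms in the step `C/[CH:5]=[CH:3]/[CH:8]=[CH:2]/C.C[CH:7]=[S:1]>>C[C@@H:5]1[CH:3]=[CH:8][C@H:2](C)[S:1][C@H:7]1C`. The step drawn here, read from left to right, is a hetero-Diels-Alder reaction of a diene with a thiocarbonyl compound. Two bonds form, C5-C7 and C2-S1. The drawn structures also show C7-S1 dropping to a single bond, C5-C3 and C8-C2 dropping to single bonds, and C3-C8 rising to a double bond. The transition state is the exo one, with methyl as the reference group.

How high does this saddle point stand, from which starting point is that height counted, and how does the number change from one level of theory to another? Unless something else is named, barriers are counted from the separated molecules and given in electronic energy, in the gas phase, at ωB97M-V/def2-TZVP//B3LYP-D3(BJ)/def2-SVP. The calculation finds an 11.1 kcal/mol barrier at ωB97M-V/def2-TZVP//B3LYP-D3(BJ)/def2-SVP in the gas phase, in electronic energy, above the separated molecules for the exo saddle point.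

The two molecules also form a complex, and this minimum at the reactant end of the path is a second starting point. The climb from there comes to an 11.0 kcal/mol barrier at ωB97M-V/def2-TZVP//B3LYP-D3(BJ)/def2-SVP in the gas phase, in electronic energy, above the complex of the two partners. How far apart do the two zeros lie at the level of the geometries? Counted from the complex of the two partners the barrier in electronic energy at B3LYP-D3(BJ)/def2-SVP in the gas phase is 2.4 kcal/mol higher than counted from the separated molecules. The depth of the complex is no sharp number here: in a double-zeta basis close partners borrow each other's basis functions, and that lowers both the complex and the transition state by a few kcal/mol against the separated molecules.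

The next question concerns the level of theory, with the geometries held as they are. In the calculation, on the geometries optimised at B3LYP-D3(BJ)/def2-SVP, the saddle point's and those of the minima on both sides, the barrier in electronic energy above the separated molecules in the gas phase comes to 5.1 kcal/mol at B3LYP-D3(BJ)/def2-SVP, 7.8 kcal/mol at B3LYP-D3(BJ)/def2-TZVP, 12.7 kcal/mol at ωB97X-D/def2-TZVP and 11.1 kcal/mol at ωB97M-V/def2-TZVP. Each shift is read against the level of the geometries. For the first pair, in electronic energy in the gas phase, the change from B3LYP-D3(BJ)/def2-SVP to B3LYP-D3(BJ)/def2-TZVP//B3LYP-D3(BJ)/def2-SVP raises the barrier, counted from the separated molecules, by 2.7 kcal/mol. For the second pair, in electronic energy in the gas phase, the change from B3LYP-D3(BJ)/def2-SVP to ωB97X-D/def2-TZVP//B3LYP-D3(BJ)/def2-SVP raises the barrier, counted from the separated molecules, by 7.6 kcal/mol.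

Where does the step lead? The product `C[C@@H]1C=C[C@H](C)S[C@H]1C` is a ring of six atoms that holds the sulfur atom and one carbon-carbon double bond. The path shows a -31.0 kcal/mol reaction energy at B3LYP-D3(BJ)/def2-SVP in the gas phase, in electronic energy, between the minima at the two ends of the path. The calculation also gives a -37.0 kcal/mol reaction energy at ωB97M-V/def2-TZVP//B3LYP-D3(BJ)/def2-SVP in the gas phase, in electronic energy, between the minima at the two ends of the path.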